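In the diene `[CH2:4]=[CH:9]/[CH:7]=[CH:1]\Cl` the terminal carbon C1 bears a chlorine atom, while the other terminus, C4, is an unsubstituted methylene end. In the quinone `O=C1C=CC(=O)[C:2](Cl)=[CH:8]1` the reacting double bond runs between C2, which carries a chlorine atom, and C8, which carries a hydrogen; each of these two carbons is joined to a carbonyl group. The product `O=C1C=CC(=O)[C@:2]2(Cl)[CH2:4][CH:9]=[CH:7][C@H:1](Cl)[C@H:8]12` requires two new bonds. C4-C2 forms, and C1-C8 forms. C9-C7 rises to a double bond, whereas C4-C9, C7-C1 and C2-C8 each drop to a single bond. The reacting atoms form a ring of six atoms at the exo transition state.

The forecaster reasoned that the quinone double bond would accept electrons from the diene readily. It expected the chlorine on C1 to cost the diene a conformational penalty, and it expected the chlorinated C2 to be a hard site for bond formation. The forecaster concluded that the barrier should exceed that of an unsubstituted pair. For the reaction energy, the forecaster reasoned that the exchange of two pi bonds for two sigma bonds should release energy. It expected the quaternary chlorinated carbon, the chlorines (which it mistook for neighbours, though C8 lies between their carbons) and the lost conjugation of one enone arm to reduce that release.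

A convention comes before any energy: unless something else is named, an energy here is an electronic energy at ωB97M-V/def2-TZVP on geometries from B3LYP-D3(BJ)/def2-SVP in the gas phase, and a barrier is counted from the separated molecules. The saddle point then stands at a barrier in electronic energy above the separated molecules at ωB97M-V/def2-TZVP//B3LYP-D3(BJ)/def2-SVP in the gas phase that comes to 24.8 kcal/mol. The blind forecast of 21.0 kcal/mol for the barrier in electronic energy above the separated molecules at ωB97M-V/def2-TZVP//B3LYP-D3(BJ)/def2-SVP in the gas phase lies 3.8 kcal/mol under the calculated value. The product side is described by a reaction energy of -43.3 kcal/mol in electronic energy between the separate, relaxed molecules of the two sides at ωB97M-V/def2-TZVP//B3LYP-D3(BJ)/def2-SVP in the gas phase. On this quantity, the blind forecast of -27.0 kcal/mol for the reaction energy in electronic energy between the separate, relaxed molecules of the two sides at ωB97M-V/def2-TZVP//B3LYP-D3(BJ)/def2-SVP in the gas phase lies 16.3 kcal/mol over the calculated value.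

The starting point of the count can be changed. With the other zero the calculation finds a barrier in electronic energy above the complex of the two partners at ωB97M-V/def2-TZVP//B3LYP-D3(BJ)/def2-SVP in the gas phase that comes to 28.1 kcal/mol. At the level of the geometry, counted from the complex of the two partners the barrier in electronic energy at B3LYP-D3(BJ)/def2-SVP in the gas phase is 6.7 kcal/mol higher than counted from the separated molecules. One caution: in a basis of this size each partner borrows the other's basis functions once the two are close, which lowers the complex and the transition state by a few kcal/mol against the separated molecules (basis-set superposition).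

The level of theory can be changed as well: on the geometries optimised at B3LYP-D3(BJ)/def2-SVP, the saddle point's and those of the minima on both sides, the barrier in electronic energy above the separated molecules in the gas phase comes to 17.4 kcal/mol at B3LYP-D3(BJ)/def2-SVP, 20.8 kcal/mol at M06-2X/6-311+G(d,p), 16.0 kcal/mol at PBE0-D3(BJ)/def2-SVP, 28.3 kcal/mol at ωB97X-D/def2-TZVP and 24.8 kcal/mol at ωB97M-V/def2-TZVP. Against the geometry's own level, going from B3LYP-D3(BJ)/def2-SVP to ωB97X-D/def2-TZVP//B3LYP-D3(BJ)/def2-SVP, in electronic energy in the gas phase, raises the barrier, counted from the separated molecules, by 10.9 kcal/mol. For the hybrid with the same basis, going from B3LYP-D3(BJ)/def2-SVP to PBE0-D3(BJ)/def2-SVP//B3LYP-D3(BJ)/def2-SVP, in electronic energy in the gas phase, lowers the barrier, counted from the separated molecules, by 1.4 kcal/mol. The medium comes next: going from the gas phase to the SMD (solvation model based on density) continuum model of acetonitrile at B3LYP-D3(BJ)/def2-SVP, in electronic energy, moves the barrier, counted from the separated molecules, by 0.0 kcal/mol, which counts as about the same. For the second solvent, going from the gas phase to the SMD (solvation model based on density) continuum model of toluene at B3LYP-D3(BJ)/def2-SVP, in electronic energy, moves the barrier, counted from the separated molecules, by 0.7 kcal/mol, which counts as about the same.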